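In `C/[N+:1]([CH2-:9])=[CH:6]/C#N.O=[N+]([O-])[CH:7]=[CH2:5]>>C[N:1]1[CH2:9][CH2:5][C@@H:7]([N+](=O)[O-])[C@H:6]1C#N` two bonds have to be made, C6-C7 and C9-C5, and none has to be broken outright.

Which molecules bring these atoms? The left partner `[CH2-:9]/[N+:1](C)=[CH:6]\C#N` is a chain of three atoms, C9, N1 and C6. N1 stands in the middle and carries a formal positive charge, a methyl group and a double bond to C6. C9 is a methylene end with a formal negative charge. C6 holds one hydrogen and the cyano group. The right partner `[CH2:5]=[CH:7][N+](=O)[O-]` is an alkene: C7 bears the nitro group and one hydrogen, and C5 is a methylene end.

As drawn, from left to right, this step is a 1,3-dipolar cycloaddition of an azomethine ylide to an alkene.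

Which end meets which? C6-C7 forms between the carbon with the cyano group and the carbon with the nitro group. C9-C5 closes between the two methylene ends. Each partner is thus tied to the other at both of its reacting ends.

What becomes of the double bond of the alkene? C7-C5 drops to a single bond, and its two atoms stay joined as neighbours in the new ring.

What ring results? The product `C[N:1]1[CH2:9][CH2:5][C@@H:7]([N+](=O)[O-])[C@H:6]1C#N` is drawn with a five-membered ring. Going round it, one passes N1, C9, C5, C7 and C6, and C6 is bonded back to N1.

Which groups does the ring carry? N1 keeps its methyl group, C7 its nitro group and C6 its cyano group, so the two groups stand on neighbouring ring atoms. C9 and C5 are the two methylene groups of the ring. C6 and C7 each keep one hydrogen and are drawn as stereocentres.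

What of the formal charges? N1 and C9 carry them in the left partner, and in the product neither atom is drawn with a charge. N1 is drawn there with three single bonds. The nitro group has its own pair of formal charges on both sides of the arrow.

Which shape does the transition state take? In the calculation it is exo.

Energies are electronic, at B3LYP-D3(BJ)/def2-SVP in the gas phase, counted from the complex of the two partners; how far a bond has come means the share made of its change in Wiberg bond order between the path's two ends. This step's barrier is 0.9 kcal/mol and its reaction energy -46.1 kcal/mol. The saddle point has C6-C7 at 2.76 Å (bond order 0.14) and C9-C5 at 2.34 Å (bond order 0.28).

The 258 steps of its class, computed alike, have a median of 27% for how far the two forming bonds have come at the saddle point, and eight of ten lie between 20% and 30%; here it is 16% on the mean: this step lies under the lower end of that span. Of these steps the half with a reaction energy of -43.0 kcal/mol or under has its saddle points at a median of 26%, the other half at 27%: in this class the two halves do not part clearly; this step is of the more downhill half. Taken class by class, 87 classes computed alike: the classes' saddle points lie at a median of 27% in the third with the most downhill median reaction energies (-107.9 kcal/mol to -31.5 kcal/mol), 39% in the middle third, 51% in the third at the uphill end (-9.5 kcal/mol to +39.7 kcal/mol); this step's class, at -43.0 kcal/mol, belongs to the first third; for related steps textbooks know this direction, the more downhill the earlier the saddle point, as the Hammond postulate. For steps of this kind the more reliable ωB97M-V/def2-TZVP puts the reaction energy about 9 kcal/mol lower than B3LYP-D3(BJ)/def2-SVP does, which would make it about -55 kcal/mol for this step. At ωB97M-V/def2-TZVP the median reaction energy for this step's class would be about -52 kcal/mol in place of -43.0 kcal/mol.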